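A forecaster given only the two structures would look first at the four labelled atoms that must change their bonds. The reaction as drawn is `CC[C:3](C)=[C:5]=O.N#Cc1cccc([CH:4]=[O:6])c1>>CC[C@:3]1(C)[C:5](=O)[O:6][C@@H:4]1c1cccc(C#N)c1`. The step drawn here, read from left to right, is a [2+2] cycloaddition of a ketene with a carbonyl compound to a beta-lactone. Partner A is `CC[C:3](C)=[C:5]=O`, which bears C3 and C5, and partner B is `N#Cc1cccc([CH:4]=[O:6])c1`, which bears C4 and O6. Partner A carries an ethyl and a methyl group on C3, and partner B carries a cyano group on the ring, meta to C4. C3-C4 and C5-O6 are the two bonds that form. C3-C5 drops to a single bond, and C4-O6 drops to a single bond. The drawn product has a four-membered ring, and C3 ends with four carbon neighbours.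

The forecaster reasoned that the lone pair of O6 would be the better nucleophile toward the electrophilic C5. It expected C5-O6 to be advanced at the transition state and C3-C4 to be still long. The forecaster reasoned that the ethyl and methyl groups would push electron density into the cumulene and make C5 less electrophilic. It thought that the approach to C3 would be costly because C3 would have to become a quaternary centre. The forecaster reasoned that the cyano group would weaken the attack of O6 on C5; it thought that C4 would become a somewhat better acceptor for the carbon-carbon bond. The ordered four-centre arrangement should also cost free energy when counted from the complex. The forecaster concluded that these costs would add to the barrier. It concluded that the transition state would sit centrally along the path.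

The calculation locates a saddle point with a single imaginary frequency of 500i cm-1. The path runs in one stage. For the energies of this climb, barriers are counted from the complex of the two partners; unless something else is named they are given in free energy (low modes after Grimme, 1 M), in the gas phase, at ωB97M-V/def2-TZVP//B3LYP-D3(BJ)/def2-SVP. What does reaching the saddle point cost each partner? The electronic distortion energy of partner A at B3LYP-D3(BJ)/def2-SVP in the gas phase, 22.2 kcal/mol, is larger than that of partner B, 6.4 kcal/mol. How high is the climb from the complex? On the geometries optimised at B3LYP-D3(BJ)/def2-SVP, the saddle point's and those of the minima on both sides, the barrier in free energy (low modes after Grimme, 1 M) above the complex of the two partners in the gas phase comes to 29.8 kcal/mol at B3LYP-D3(BJ)/def2-SVP, 28.5 kcal/mol at B3LYP/6-31G(d), 28.8 kcal/mol at B3LYP-D3(BJ)/6-31G(d), 35.3 kcal/mol at ωB97X-D/6-311+G(d,p) and 32.7 kcal/mol at ωB97M-V/def2-TZVP. The blind forecast of 34.0 kcal/mol for the barrier in free energy (low modes after Grimme, 1 M) above the complex of the two partners at ωB97M-V/def2-TZVP//B3LYP-D3(BJ)/def2-SVP in the gas phase came out 1.3 kcal/mol too high, which counts as a hit. The whole step comes with a -22.0 kcal/mol reaction energy in free energy (low modes after Grimme, 1 M) between the minima at the two ends of the path at ωB97M-V/def2-TZVP//B3LYP-D3(BJ)/def2-SVP in the gas phase.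

Next come the geometries of the two forming bonds. The optimised saddle point has C3-C4 at 2.36 Å at the transition state, and then comes C3-C4 at 1.57 Å at the product end of the path. The blind forecast of 2.25 Å for C3-C4 at the transition state came out 0.11 Å too short, which counts as a hit. The other new bond appears in the calculation as C5-O6 at 1.83 Å, and then as C5-O6 at 1.37 Å at the product end of the path. The blind forecast of 1.75 Å for C5-O6 at the transition state came out 0.08 Å too short, which counts as a hit.

How far have the bonds come at the saddle point? Here bond orders are Wiberg bond orders in the IAO basis and charges are IAO charges, at B3LYP-D3(BJ)/def2-SVP. The forming bonds appear in the comparison of their orders: the bond order of C5-O6 at the transition state, 0.40, is larger than that of C3-C4, 0.26. On the side of the bonds drawn double in the partners, the computed structure has a bond order of 1.35 for C3-C5 at the transition state and a bond order of 1.33 for C4-O6. Of the stretching of the two forming bonds in the imaginary mode, C5-O6 makes up 86%. C3-C4 has made 28% of its change in bond order at the transition state, and C5-O6 has made 38% of its change in bond order. The two forming bonds have made 33% of their change in bond order on average. The blind forecast that the transition state would be central does not hold: the saddle point is early.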